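`C[CH:6](C)[C:5]1([S@:9](C)=[O:2])CCC1`

Start with what a chemist sees on the page. The carbon ring of this sulfoxide has four members. One ring carbon, C5, carries two groups: the sulfur S9, which bears a methyl group and the oxygen O2, and an isopropyl group attached through C6. That C6 carries two methyl groups and the hydrogen H6. The reaction as drawn is `C[CH:6](C)[C:5]1([S@:9](C)=[O:2])CCC1>>C[C:6](C)=[C:5]1CCC1.C[S:9][OH:2]`.

As drawn, from left to right, this step is a sulfoxide syn elimination.

Reading the drawing, H6-O2 forms, H6-C6 breaks, C5-S9 breaks, S9-O2 drops to a single bond and C6-C5 rises to a double bond. Sulfur leaves carrying O2 and H6, and the ring stays behind with an alkene on it.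

How hard should that be? The forecaster pictured O2 swinging over to H6 in one concerted move. It reasoned that a hydrogen on a tertiary carbon should make the step easier. It also expected a heavily substituted C5 to let go of sulfur more readily. The alkene on a four-membered ring should cost something in return. On balance the forecaster judged that the barrier would sit somewhat below the normal range for this kind of elimination. For the overall energy, the forecaster reasoned that the bonds lost and gained would nearly balance. It expected the products to lie somewhat above the reactant.

Now the climb itself. Unless the sentence names something else, read every energy as electronic energy at ωB97M-V/def2-TZVP on geometries from B3LYP-D3(BJ)/def2-SVP in the gas phase and every barrier as measured from the reactant at its lowest located minimum.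

The calculation puts the saddle point at a barrier of 37.4 kcal/mol in electronic energy above the reactant at its lowest located minimum at ωB97M-V/def2-TZVP//B3LYP-D3(BJ)/def2-SVP in the gas phase. The blind forecast of 28.0 kcal/mol for the barrier in electronic energy above the reactant at its lowest located minimum at ωB97M-V/def2-TZVP//B3LYP-D3(BJ)/def2-SVP in the gas phase turned out 9.4 kcal/mol too low.

The count can also start elsewhere. From the minimum where the path itself begins, the same saddle point stands at a barrier of 34.6 kcal/mol in electronic energy above the minimum at the reactant end of the path at ωB97M-V/def2-TZVP//B3LYP-D3(BJ)/def2-SVP in the gas phase.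

Next comes the choice of method, with the structures left alone. Keeping the structures of the saddle point and of the minima on both sides as B3LYP-D3(BJ)/def2-SVP gave them, the barrier in electronic energy above the reactant at its lowest located minimum in the gas phase is 25.0 kcal/mol at B3LYP-D3(BJ)/def2-SVP, 28.0 kcal/mol at B3LYP-D3(BJ)/6-31G(d), 30.8 kcal/mol at B3LYP-D3(BJ)/def2-TZVP, 33.1 kcal/mol at PBE0-D3(BJ)/def2-TZVP and 37.4 kcal/mol at ωB97M-V/def2-TZVP.

Staying with one functional, with B3LYP-D3(BJ)/def2-SVP as the reference, B3LYP-D3(BJ)/6-31G(d)//B3LYP-D3(BJ)/def2-SVP gives a barrier, counted from the reactant at its lowest located minimum, that is 3.0 kcal/mol higher, in electronic energy in the gas phase, and with B3LYP-D3(BJ)/def2-SVP as the reference, B3LYP-D3(BJ)/def2-TZVP//B3LYP-D3(BJ)/def2-SVP gives a barrier, counted from the reactant at its lowest located minimum, that is 5.8 kcal/mol higher, in electronic energy in the gas phase. With the functional changed as well, with B3LYP-D3(BJ)/def2-SVP as the reference, PBE0-D3(BJ)/def2-TZVP//B3LYP-D3(BJ)/def2-SVP gives a barrier, counted from the reactant at its lowest located minimum, that is 8.1 kcal/mol higher, in electronic energy in the gas phase.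

Solvent comes last. At B3LYP-D3(BJ)/def2-SVP, in electronic energy, a conductor-like polarizable continuum model of acetonitrile in place of the gas phase raises the barrier, counted from the reactant at its lowest located minimum, by 2.2 kcal/mol, and at B3LYP-D3(BJ)/def2-SVP, in electronic energy, the SMD (solvation model based on density) continuum model of acetonitrile in place of the gas phase raises the barrier, counted from the reactant at its lowest located minimum, by 1.2 kcal/mol. For the other solvent, at B3LYP-D3(BJ)/def2-SVP, in electronic energy, a conductor-like polarizable continuum model of toluene in place of the gas phase raises the barrier, counted from the reactant at its lowest located minimum, by 1.2 kcal/mol, and at B3LYP-D3(BJ)/def2-SVP, in electronic energy, the SMD (solvation model based on density) continuum model of toluene in place of the gas phase moves the barrier, counted from the reactant at its lowest located minimum, by 0.2 kcal/mol: the two values count as about the same.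

That leaves the question of where the step ends up. The separated products give a reaction energy that comes to 17.8 kcal/mol in electronic energy between the separate, relaxed molecules of the two sides at ωB97M-V/def2-TZVP//B3LYP-D3(BJ)/def2-SVP in the gas phase. The blind forecast of 7.0 kcal/mol for the reaction energy in electronic energy between the separate, relaxed molecules of the two sides at ωB97M-V/def2-TZVP//B3LYP-D3(BJ)/def2-SVP in the gas phase turned out 10.8 kcal/mol too low. The path itself closes with a reaction energy that comes to 6.9 kcal/mol in electronic energy between the minima at the two ends of the path at ωB97M-V/def2-TZVP//B3LYP-D3(BJ)/def2-SVP in the gas phase. The geometry method gives a reaction energy that comes to -2.9 kcal/mol in electronic energy between the minima at the two ends of the path at B3LYP-D3(BJ)/def2-SVP in the gas phase.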